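How high is the barrier of `N#CC[S:6](=O)CC#N.Fc1ccc([C:8](=[O:5])[O:1][OH:4])cc1>>N#CC[S:6](=O)(CC#N)=[O:4].Fc1ccc([C:8]([OH:5])=[O:1])cc1`, and how far does that number differ from level to level?

Start with the bonds. S6-O4 forms and H4-O5 forms, while O4-H4 and O4-O1 break. Read the labels on the drawing: O4 is the outer oxygen of the peroxy group, it carries H4, and it is joined to O1, which is bonded to C8. The sulfur S6 of the sulfoxide receives O4 and ends up with two oxygens. H4 passes to O5, the carbonyl oxygen of the peracid, so C8-O5 drops to a single bond and O1-C8 rises to a double bond. The peroxy acid group has become a carboxylic acid group on the same fluorinated ring. As drawn, from left to right, this step is an oxidation of a sulfoxide to a sulfone by a peracid. The barrier is computed for the neutral sulfoxide and the neutral peracid in the gas phase, so it gives no rate, and this step alone does not show how a sulfoxide compares with its sulfide.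

Now to your question. The saddle point and the minima on both sides were optimised at B3LYP-D3(BJ)/def2-SVP, and that is the geometry's own level. Every other level below is a single point on those geometries. That leaves three things open. How high is the barrier at the geometry's own level? What does a change of basis set give? What does a change of functional give?

Unless something else is named, an energy here is an electronic energy at B3LYP-D3(BJ)/def2-SVP in the gas phase and a barrier is counted from the separated molecules. This step has a barrier of 11.6 kcal/mol at B3LYP-D3(BJ)/def2-SVP in the gas phase, in electronic energy, above the separated molecules. Going from the reactants to the products, the calculation gives a reaction energy of -49.6 kcal/mol at B3LYP-D3(BJ)/def2-SVP in the gas phase, in electronic energy, between the separate, relaxed molecules of the two sides.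

Take the basis set next and keep the functional. What does B3LYP-D3(BJ)/6-31G(d) give on those geometries? The step now has a barrier of 11.1 kcal/mol at B3LYP-D3(BJ)/6-31G(d)//B3LYP-D3(BJ)/def2-SVP in the gas phase, in electronic energy, above the separated molecules. Across the whole step it yields a reaction energy of -51.2 kcal/mol at B3LYP-D3(BJ)/6-31G(d)//B3LYP-D3(BJ)/def2-SVP in the gas phase, in electronic energy, between the separate, relaxed molecules of the two sides. With B3LYP-D3(BJ)/def2-SVP as the reference, B3LYP-D3(BJ)/6-31G(d)//B3LYP-D3(BJ)/def2-SVP moves the barrier, counted from the separated molecules, by no more than 0.5 kcal/mol, in electronic energy in the gas phase: the two values count as about the same.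

Now change the functional and stay with the basis set of the geometry's own level. What does PBE0-D3(BJ)/def2-SVP give on the same geometries? The step now has a barrier of 14.5 kcal/mol at PBE0-D3(BJ)/def2-SVP//B3LYP-D3(BJ)/def2-SVP in the gas phase, in electronic energy, above the separated molecules. For the step as a whole, the figure is a reaction energy of -53.9 kcal/mol at PBE0-D3(BJ)/def2-SVP//B3LYP-D3(BJ)/def2-SVP in the gas phase, in electronic energy, between the separate, relaxed molecules of the two sides. With B3LYP-D3(BJ)/def2-SVP as the reference, PBE0-D3(BJ)/def2-SVP//B3LYP-D3(BJ)/def2-SVP gives a barrier, counted from the separated molecules, that is 2.9 kcal/mol higher, in electronic energy in the gas phase.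

One level remains, and it differs from the geometry's own level in both functional and basis set. What does M06-2X/6-311+G(d,p) give on those geometries? The step now has a barrier of 26.6 kcal/mol at M06-2X/6-311+G(d,p)//B3LYP-D3(BJ)/def2-SVP in the gas phase, in electronic energy, above the separated molecules. Across the whole step it has a reaction energy of -52.6 kcal/mol at M06-2X/6-311+G(d,p)//B3LYP-D3(BJ)/def2-SVP in the gas phase, in electronic energy, between the separate, relaxed molecules of the two sides. With B3LYP-D3(BJ)/def2-SVP as the reference, M06-2X/6-311+G(d,p)//B3LYP-D3(BJ)/def2-SVP gives a barrier, counted from the separated molecules, that is 15.0 kcal/mol higher, in electronic energy in the gas phase. Outside that comparison, ωB97M-V/def2-TZVP, which benchmarks usually find more accurate, gives this step a barrier of 23.2 kcal/mol on the same geometries. For steps of this kind ωB97M-V/def2-TZVP puts the reaction energy about 14 kcal/mol lower than M06-2X/6-311+G(d,p) does, which would make it about -67 kcal/mol for this step.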